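Here is the drawing we have on the board this morning: `N#CC[N:1]=[N+:6]=[N-:8].CC(C)C[C:4]#[CH:5]>>CC(C)C[c:4]1[n:8][n:6][n:1](CC#N)[cH:5]1`.

To the forecaster, an alkyne with a single alkyl chain on it would be a plain, unactivated partner, and that would make for a sluggish addition.

The step drawn here, read from left to right, is a 1,3-dipolar cycloaddition of an azide to an alkyne.

Partner A is `N#CC[N:1]=[N+:6]=[N-:8]`, which bears N1, N6 and N8, and partner B is `[CH:5]#[C:4]CC(C)C`, which bears C4 and C5.

Let us walk along the atoms before we go back to that reasoning. In partner A the chain runs N1, N6, N8, with the cyanomethyl group on N1 and N8 at the open end. In partner B, C5 is the terminal carbon of the triple bond and keeps its hydrogen, while C4 carries the isobutyl group. N1-C5 and N8-C4 are the two new bonds. The product on the right of the board carries one five-membered ring.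

Now we take up the forecaster's thread again. The forecaster argued that the cyanomethyl group on N1 would pull electron density from the azide, and it judged that this effect should be weak through one saturated carbon. The forecaster then settled on a definite figure for the barrier in electronic energy, one that should suit an unactivated alkyne.

Next came the lengths. The forecaster reasoned that C5 should be the more nucleophilic end of the alkyne. It expected the terminal carbon to carry the larger orbital coefficient and to pair with the substituted nitrogen N1. The forecaster expected N1-C5 to be the shorter of the two forming bonds at the transition state and N8-C4 the longer one. The forecaster pictured both separations as long beside the final ring bonds, with the alkyne and the azide just starting to bend. The forecaster reasoned that the barrier and the bending would place the structure in the middle region, and it concluded that the transition state should be central.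

So we turn to the calculation and take the saddle point itself. It carries a single imaginary frequency of 388i cm-1, and the path has a single stage.

We start with the bond at the substituted nitrogen, where the optimised structure has N1-C5 at 2.21 Å at the transition state. The forecast of 2.15 Å for N1-C5 proved 0.06 Å too short, which counts as a hit.

On the other side of the alkyne we have N8-C4 at 2.17 Å. The forecast of 2.25 Å for N8-C4 proved 0.08 Å too long, which counts as a hit.

For scale, we write the product values beside them: N1-C5 at 1.36 Å at the product end of the path and N8-C4 at 1.37 Å.

Let us also ask how the two bonds share the motion across the saddle. Of the stretching of the two forming bonds in the imaginary mode, N1-C5 makes up 38%, and of the stretching of the two forming bonds in the imaginary mode, N8-C4 makes up 62%.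

Now the height of the climb, and for that we need our convention on the board. Energies are given in electronic energy at ωB97M-V/def2-TZVP//B3LYP-D3(BJ)/def2-SVP in the gas phase and a barrier is counted from the separated molecules, unless something else is named.

We note the whole step at the top of the column, where it comes out as a reaction energy of -73.6 kcal/mol at ωB97M-V/def2-TZVP//B3LYP-D3(BJ)/def2-SVP in the gas phase, in electronic energy, between the separate, relaxed molecules of the two sides.

Then we write the barrier down the board, line by line. Keeping the structures of the saddle point and of the minima on both sides as B3LYP-D3(BJ)/def2-SVP gave them, the barrier in electronic energy above the separated molecules in the gas phase is 13.6 kcal/mol at B3LYP-D3(BJ)/def2-SVP, 12.4 kcal/mol at B3LYP-D3(BJ)/6-31G(d), 13.6 kcal/mol at PBE0-D3(BJ)/def2-SVP, 21.4 kcal/mol at ωB97X-D/def2-TZVP and 19.3 kcal/mol at ωB97M-V/def2-TZVP. The blind forecast of 20.0 kcal/mol for the barrier in electronic energy above the separated molecules at ωB97M-V/def2-TZVP//B3LYP-D3(BJ)/def2-SVP in the gas phase proved 0.7 kcal/mol too high, which counts as a hit.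

Next we set the frontier orbitals of the two partners side by side. Partner A brings the HOMO of partner A at -7.9 eV at B3LYP-D3(BJ)/def2-SVP and the LUMO of partner A at -1.6 eV at B3LYP-D3(BJ)/def2-SVP. Partner B brings the HOMO of partner B at -7.3 eV at B3LYP-D3(BJ)/def2-SVP and the LUMO of partner B at 1.0 eV at B3LYP-D3(BJ)/def2-SVP. Pairing them across the board, the gap from the HOMO of partner A to the LUMO of partner B at B3LYP-D3(BJ)/def2-SVP, 8.9 eV, is larger than the gap from the HOMO of partner B to the LUMO of partner A at B3LYP-D3(BJ)/def2-SVP, 5.7 eV.

Last we turn to charge and bonding at the saddle point, and the bond orders are of Wiberg's kind, in the IAO basis and the charges are IAO charges, at B3LYP-D3(BJ)/def2-SVP. Partner A has taken up 0.05 e of charge at the transition state, and partner B has given up 0.05 e of charge at the transition state.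

The two new contacts show N1-C5 with a bond order of 0.27 at the transition state and N8-C4 with a bond order of 0.29. Inside the old frameworks we find N6-N8 with a bond order of 2.13 and C5-C4 with a bond order of 2.53.

How far have the new bonds come? N1-C5 stands at 21% of its change in bond order, and N8-C4 stands at 22% of its change in bond order. The two forming bonds have made 22% of their change in bond order on average.

The blind forecast that the transition state would be central does not hold: this is an early transition state.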